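What the forecaster could see were the drawn structures and the bonds that change; every number of the calculation stayed out of view. The reaction as drawn is `COC[NH2+:9][BH3-:8].FC(F)(F)[C:4](c1ccco1)=[O:5]>>COC[NH:9][BH2:8].FC(F)(F)[C@@H:4](c1ccco1)[OH:5]`. As drawn, from left to right, this step is a transfer of two hydrogens from an amine borane to a carbonyl group. Partner A is `[BH3-:8][NH2+:9]COC`, which bears H9, H8, B8 and N9, and partner B is `[O:5]=[C:4](c1ccco1)C(F)(F)F`, which bears C4 and O5. In partner A, N9 bears H9, a second hydrogen and a methoxymethyl group, and it carries a formal positive charge. B8 is bonded to N9, bears H8 and two further hydrogens, and carries a formal negative charge. In partner B, C4 is double-bonded to O5 and bears a trifluoromethyl group and a furyl ring. In the drawn products the former H9 sits on O5, the former H8 sits on C4, and both formal charges are gone from the pair B8 and N9. H9-O5 and H8-C4 therefore form, while H9-N9 and B8-H8 break.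

The forecaster reasoned that the trifluoromethyl group would make C4 strongly electrophilic. It expected the furyl ring to do little to offset this. The forecaster judged that the ether oxygen of partner A was too remote to matter. It reasoned that hydride delivery to C4 should be easy and that the barrier should be lowered by this. On the geometry, the forecaster assumed that the transfer of H8 was the principal event, so that B8-H8 should be stretched at the transition state. The forecaster reasoned that O5 should become basic enough to accept H9 only as H8 arrived, and that H9-N9 should be slightly elongated. It concluded that the transition state should be central overall, with one transfer well under way and the other barely started.

The first thing to settle is the height of the barrier. What follows is free energy (harmonic, 1 atm) at M06-2X/def2-TZVP on geometries from B3LYP-D3(BJ)/def2-SVP in the gas phase, with each barrier counted from the complex of the two partners, wherever nothing else is named. For this step the calculation gives a barrier of 9.9 kcal/mol at M06-2X/def2-TZVP//B3LYP-D3(BJ)/def2-SVP in the gas phase, in free energy (harmonic, 1 atm), above the complex of the two partners. The blind forecast of 17.0 kcal/mol for the barrier in free energy (harmonic, 1 atm) above the complex of the two partners at M06-2X/def2-TZVP//B3LYP-D3(BJ)/def2-SVP in the gas phase turned out 7.1 kcal/mol too high. The whole step comes with a reaction energy of -21.9 kcal/mol at M06-2X/def2-TZVP//B3LYP-D3(BJ)/def2-SVP in the gas phase, in free energy (harmonic, 1 atm), between the minima at the two ends of the path.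

What do the two partners pay at the transition state? The electronic distortion energy of partner A at B3LYP-D3(BJ)/def2-SVP in the gas phase, 18.2 kcal/mol, is larger than that of partner B, 15.6 kcal/mol. Set against these two costs is an electronic interaction energy of -37.1 kcal/mol between the two distorted partners at the transition state at B3LYP-D3(BJ)/def2-SVP in the gas phase.

Next come the bonds that break, starting with the one that holds the proton. The path opens with H9-N9 at 1.03 Å at the reactant end of the path and passes through H9-N9 at 1.11 Å at the transition state. The forecast of 1.12 Å for H9-N9 turned out 0.01 Å too long, which counts as a hit. The bond from boron to its departing hydrogen is the other one to ask about. The optimised structures have B8-H8 at 1.23 Å at the reactant end of the path and B8-H8 at 1.38 Å at the transition state. The forecast of 1.35 Å for B8-H8 turned out 0.03 Å too short, which counts as a hit.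

The two bonds that form can be read off the same structure. The transition state has H9-O5 at 1.43 Å and H8-C4 at 1.39 Å. The product end then brings H9-O5 at 0.97 Å at the product end of the path and H8-C4 at 1.11 Å.

The electrons come next. Bond orders are Wiberg bond orders in the IAO basis and charges are IAO charges, at B3LYP-D3(BJ)/def2-SVP. Which way does charge travel between the two molecules at the transition state? Partner A has given up 0.33 e of charge at the transition state, and partner B has taken up 0.33 e of charge at the transition state. Atom by atom, the reactant end of the path has O5 with a charge of -0.41 e at the reactant end of the path and B8 with a charge of -0.36 e. The transition state has O5 with a charge of -0.55 e at the transition state and B8 with a charge of -0.16 e.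

The bond orders at that point come in pairs. The bond order of H9-N9 at the transition state, 0.64, is larger than that of B8-H8, 0.49, and the bond order of H8-C4 at the transition state, 0.42, is larger than that of H9-O5, 0.24. Beside these stand C4-O5 with a bond order of 1.36 at the transition state and B8-N9 with a bond order of 0.90.

How far have the bonds travelled on the way from one end of the path to the other? Along the path the bonds change in one stage, with a synchronicity of 0.81 at the transition state. The two ends of the transfer of H8 are the place to begin. B8-H8 has made 50% of its change in bond order at the transition state, and H8-C4 has made 46% of its change in bond order. The transfer of H9 comes next. H9-O5 has made 27% of its change in bond order, and H9-N9 has made 26% of its change in bond order. Along the path H9-O5 and H9-N9 change together. At the transition state, B8-H8 is further along than H9-N9. The four forming and breaking bonds have made 37% of their change in bond order on average at the transition state. Regarding the position of the transition state on the path, the blind forecast that the transition state would be central does not hold: this is an early transition state.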